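Methyl member: `C[C:4](C)=[CH2:1].FC(F)(F)[C:8](=[O:10])[O:3][OH:5]>>C[C:4]1(C)[CH2:1][O:5]1.FC(F)(F)[C:8]([OH:10])=[O:3]`

Methylsulfonyl member: `CS(=O)(=O)[C:4](C)=[CH2:1].FC(F)(F)[C:8](=[O:10])[O:3][OH:5]>>CS(=O)(=O)[C@@:4]1(C)[CH2:1][O:5]1.FC(F)(F)[C:8]([OH:10])=[O:3]`

One class holds both reactions shown: taken from left to right as drawn, either one is an epoxidation of an alkene by a peracid (the Prilezhaev reaction).

One change separates the two: the group on C4. The methyl member has a methyl group there; the methylsulfonyl member has a methylsulfonyl group, bonded to C4 through its sulfur atom.

Left-hand side, in both reactions: an alkene with the double bond C1-C4, where C1 is a methylene end and C4 also bears a methyl group, plus trifluoroperacetic acid. In the acid, C8 bears O10 as its carbonyl oxygen and also O3; O3 carries O5, and O5 carries H5.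

Right-hand side: an epoxide, whose three-membered ring is made up of C1, C4 and O5, plus trifluoroacetic acid, with the former H5 on O10.

New on the right: C1-O5 and C4-O5, which close the ring, and H5-O10. Gone from the left: O5-H5 and O5-O3. The drawing also changes three bond types: C1-C4 drops to a single bond, C8-O10 drops to a single bond, and O3-C8 rises to a double bond.

Position of the changed group: directly on C4, one of the atoms whose bonds change, on both sides. On the left, C4 is a carbon of the double bond; on the right, it is a ring carbon of the epoxide.

Either member's reaction energy is a difference between the separate, relaxed molecules of the two sides: right-hand side less left-hand side; at neither level is a structure relaxed again: reactants and products stand as optimised at B3LYP-D3(BJ)/def2-SVP; what is compared throughout is the electronic reaction energy in the gas phase; lower means further towards the negative; at 1.0 kcal/mol or less apart, two reaction energies are too close to call.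

For the reaction energy at B3LYP-D3(BJ)/def2-SVP the calculation returns -52.6 kcal/mol for the methyl member and -52.2 kcal/mol for the methylsulfonyl member; with a difference of 0.4 kcal/mol no lower member is named.

The methyl member has a reaction energy of -54.4 kcal/mol at ωB97M-V/def2-TZVP, the methylsulfonyl member one of -53.1 kcal/mol: a difference of 1.3 kcal/mol, and the methyl member lies lower.

The difference, the methylsulfonyl member's reaction energy less the methyl member's, is itself a reaction energy: that of a formal exchange, the methylsulfonyl member's reaction run forwards and the methyl member's run backwards.

The step from B3LYP-D3(BJ)/def2-SVP to ωB97M-V/def2-TZVP changes the reaction energy of the methyl member by -1.8 kcal/mol and that of the methylsulfonyl member by -0.9 kcal/mol; the difference was +0.4 kcal/mol and becomes +1.3 kcal/mol: a change of 0.9 kcal/mol.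

From 492 reactions of this class 756 pairs were formed and counted: a reaction energy shifts by 1.8 kcal/mol in the median, a difference by 0.2 kcal/mol (sizes only); eight in ten differences change by 0.5 kcal/mol at most; for the 418 pairs that can be ranked at B3LYP-D3(BJ)/def2-SVP, the ranking at ωB97M-V/def2-TZVP is the same in 390, reversed in none and too close to call in 28; this pair is one of the pairs counted for the class.

Given a further pair from this class, the difference at ωB97M-V/def2-TZVP can be put equal to the one at B3LYP-D3(BJ)/def2-SVP, a rule that is off by 0.5 kcal/mol or less eight times out of ten; the lower member stays the lower in 390 of 418 pairs that can be ranked; single reaction energies are shifted at least twice as much, 1.8 kcal/mol against 0.2 kcal/mol in the median; the accuracy of either level is not what these counts test.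

Carried over unchanged, this pair's difference would be off by 0.9 kcal/mol, outside the 0.5 kcal/mol allowed; and a ranking is possible at ωB97M-V/def2-TZVP (the methyl member lower) but not at B3LYP-D3(BJ)/def2-SVP.

How often such an estimate holds was counted on some computed cases of the class; for further cases it may hold less often.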